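Let us begin with what stands on the board and read the groups around each reacting atom: `COC(=O)[N-:2][N+:1](C)=[CH2:9].Brc1ccc([C:7]#[CH:8])cc1>>COC(=O)[N:2]1[N:1](C)[CH2:9][CH:8]=[C:7]1c1ccc(Br)cc1`. In the left-hand molecule, N2 carries the ester group and a formal negative charge. Its neighbour N1 carries a methyl group and a formal positive charge, and N1 is double-bonded to C9, a methylene end. In the alkyne, C7 carries the bromophenyl ring, while C8 carries a hydrogen. The bromine stands on that ring, para to the alkyne.

The step drawn here, read from left to right, is a 1,3-dipolar cycloaddition of an azomethine imine to an alkyne.

Now we lay the two sides of the arrow next to each other. Two bonds form, C9-C8 and N2-C7. C9-N1 drops to a single bond. C8-C7 is drawn as a triple bond on the left and as a double bond on the right, with the bromophenyl ring still on C7. The ester group stays on N2 and the methyl group stays on N1. The drawn product holds a five-membered ring.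

We want to follow these changes along the path, and for that we fix our terms. Energies are given in electronic energy at B3LYP-D3(BJ)/def2-SVP in the gas phase and a barrier is counted from the complex of the two partners, unless something else is named. Also, by bond order is meant the Wiberg bond order in the IAO basis.

We put one finger on C9 and C8 and another on N2 and C7. 3% into the stretch of the path in which the bonds change, the electronic energy at B3LYP-D3(BJ)/def2-SVP in the gas phase stands at 5.0 kcal/mol above the complex of the two partners; C9-C8 is 2.64 Å long (bond order 0.07), N2-C7 is 2.73 Å long (0.04).

Where does the transition state lie? The transition state comes at 28% of the stretch of the path in which the bonds change. And how far have the bond changes come there? Judged by how far the bond changes have come at the transition state, 25% on average (under 40% early, over 60% late), the transition state is early; the per cent of the stretch says where it lies on the way, which is another measure. How high does the transition state stand? The climb comes out as a 9.6 kcal/mol barrier at B3LYP-D3(BJ)/def2-SVP in the gas phase, in electronic energy, above the complex of the two partners. Beside it we place a 14.2 kcal/mol barrier at ωB97M-V/def2-TZVP//B3LYP-D3(BJ)/def2-SVP in the gas phase, in electronic energy, above the complex of the two partners.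

Which of the two new bonds has come further at the transition state? C9-C8 is further along than N2-C7 at the transition state. Do C9-C8 and N2-C7 change together or one after the other? Along the path C9-C8 changes before N2-C7. In the calculation, C9-C8 has made half of its change by 36% of the stretch of the path in which the bonds change, and N2-C7 has made half of its change by 70% of that stretch. The path has a single stage.

We keep our fingers on the same four atoms, C9, C8, N2 and C7. 99% into the stretch of the path in which the bonds change, the electronic energy at B3LYP-D3(BJ)/def2-SVP in the gas phase stands at 37.8 kcal/mol below the complex of the two partners; C9-C8 is 1.53 Å long (bond order 0.99), N2-C7 is 1.55 Å long (0.94).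

The path goes on beyond the point at 99% of that stretch: the energy there is still 17.6 kcal/mol above the minimum at the product end of the path. The calculation gives a -55.4 kcal/mol reaction energy at B3LYP-D3(BJ)/def2-SVP in the gas phase, in electronic energy, between the minima at the two ends of the path.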